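`CC(=O)/[CH:3]=[CH:8]/[CH:4]=[CH2:9].Fc1cc(F)cc([CH:2]=[O:1])c1`

Question: what does exchanging the acetyl group on C3 for a methylthio group do to the barrier and to the transition state when this diene closes a ring with the aldehyde that carries a difluorophenyl ring?

The acetyl member is drawn as `CC(=O)/[CH:3]=[CH:8]/[CH:4]=[CH2:9].Fc1cc(F)cc([CH:2]=[O:1])c1>>CC(=O)[C@@H:3]1[CH:8]=[CH:4][CH2:9][C@H:2](c2cc(F)cc(F)c2)[O:1]1`, and the methylthio member as `CS/[CH:3]=[CH:8]/[CH:4]=[CH2:9].Fc1cc(F)cc([CH:2]=[O:1])c1>>CS[C@H:3]1[CH:8]=[CH:4][CH2:9][C@@H:2](c2cc(F)cc(F)c2)[O:1]1`. In both, the varied group sits directly on C3, the diene terminus that gains a bond to O1. The diene chain runs from C3 through C8 and C4 to C9, a methylene end. The aldehyde, `[O:1]=[CH:2]c1cc(F)cc(F)c1`, brings C2 and O1, and C2 bears the ring with two fluorine atoms in both members. Two bonds form, C9-C2 and C3-O1. C2-O1, C3-C8 and C4-C9 drop to single bonds, and C4-C8 rises to a double bond. The product is a six-membered ring of O1, C2, C9, C4, C8 and C3, with the varied group still on C3.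

The forecaster reasoned that the sulfur lone pairs would raise the donor orbital of the diene and concentrate density at C9 for attack on C2. The forecaster reasoned that the acetyl carbonyl would pull density away from C9 and lower that orbital. Neither partner should then have a good orbital to offer the other. Putting the acetyl-bearing C3 onto oxygen should also place an acceptor-substituted carbon next to the electronegative atom. The forecaster expected the methylthio member to have the lower barrier and guessed a size for the gap.

Here the level is ωB97M-V/def2-TZVP//B3LYP-D3(BJ)/def2-SVP in the gas phase, energies are told in electronic energy and a barrier is measured from the separated molecules, save where something else is named. The blind forecast that the methylthio member would have the lower barrier holds: the barrier in electronic energy above the separated molecules at ωB97M-V/def2-TZVP//B3LYP-D3(BJ)/def2-SVP in the gas phase for the methylthio member, 18.2 kcal/mol, is lower than that for the acetyl member, 24.0 kcal/mol. On the size of the gap, the blind forecast of 8.0 kcal/mol for the gap by which the methylthio member would lie below the other, both barriers taken in electronic energy above the separated molecules at ωB97M-V/def2-TZVP//B3LYP-D3(BJ)/def2-SVP in the gas phase, came out 2.2 kcal/mol too large. Stated from one member to the other, the barrier in electronic energy above the separated molecules at ωB97M-V/def2-TZVP//B3LYP-D3(BJ)/def2-SVP in the gas phase of the acetyl member lies 5.8 kcal/mol above that of the methylthio member.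

Now the two transition states, taken bond by bond. The varied group stands on C3. The bond to ask about at this point is C3-O1. The bond orders are of Wiberg's kind, in the IAO basis, at B3LYP-D3(BJ)/def2-SVP. For this bond, the share of its change in bond order that C3-O1 has made at the transition state of the acetyl member, 39%, is larger than that at the transition state of the methylthio member, 27%. In distance, C3-O1 at the transition state of the acetyl member, 2.02 Å, is shorter than that bond at the transition state of the methylthio member, 2.17 Å.

The other new bond closes at the far end of the diene chain. For the bond from the methylene end to the aldehyde carbon, the share of its change in bond order that C9-C2 has made at the transition state of the methylthio member, 54%, and that at the transition state of the acetyl member, 51%, are about the same. Its distances stand as follows in the optimised structures: C9-C2 at the transition state of the methylthio member, 1.93 Å, is shorter than that bond at the transition state of the acetyl member, 2.00 Å. Within one member, the two new bonds can be set against each other: C9-C2 is further along than C3-O1 at the transition state of the methylthio member. As to the place of the saddle point on the path, the transition state is central in both members.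

Where the step ends, the reaction energy in electronic energy between the separate, relaxed molecules of the two sides at ωB97M-V/def2-TZVP//B3LYP-D3(BJ)/def2-SVP in the gas phase for the methylthio member, -24.7 kcal/mol, and that for the acetyl member, -24.1 kcal/mol, are about the same. A second set of energies stands beside these: the barrier in electronic energy above the separated molecules at B3LYP-D3(BJ)/def2-SVP in the gas phase for the acetyl member, 19.4 kcal/mol, is higher than that for the methylthio member, 13.8 kcal/mol.

How does the C3-O1 distance at the transition state go with the barrier in this pair?

In this pair the lower barrier in electronic energy above the separated molecules at ωB97M-V/def2-TZVP//B3LYP-D3(BJ)/def2-SVP in the gas phase goes with the longer C3-O1 distance at the transition state.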